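I start with what is drawn. Here is the pentafluorophenyl member: `O=C[C:8]([CH:6]=[CH2:1])=[CH2:5].Fc1c(F)c(F)c(C[CH:7]=[O:2])c(F)c1F>>O=C[C:8]1=[CH:6][CH2:1][C@@H:7](Cc2c(F)c(F)c(F)c(F)c2F)[O:2][CH2:5]1`. The diene `[CH2:1]=[CH:6][C:8](=[CH2:5])C=O` carries a formyl group on C8. C8 holds the methylene end C5 and is tied through C6 to the other end, C1. The aldehyde `[O:2]=[CH:7]Cc1c(F)c(F)c(F)c(F)c1F` has C7 double-bonded to O2. A methylene stands next to C7, and the aryl ring sits on that methylene. Two bonds form, C1-C7 and C5-O2. C7-O2 drops to a single bond. C6-C8 rises to a double bond, while C1-C6 and C8-C5 drop to a single bond. The product holds a six-membered ring.

The 4-bromophenyl member has the same diene and a 4-bromophenyl ring in place of the pentafluorophenyl ring. That ring is the one change. It stands on the methylene, one atom off C7, and the methylene takes part in no new bond.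

What should this do to the step? The forecaster reasoned that the pentafluorophenyl ring would withdraw more strongly than the 4-bromophenyl ring. It reasoned that this pull would take density from the carbonyl oxygen and make O2 a poorer nucleophile toward C5. The forecaster thought that a poorer oxygen should mean a higher barrier. It judged that the methylene would insulate the carbonyl from the ring and soften the effect. The forecaster concluded that the 4-bromophenyl member would have the lower barrier, and it guessed a size for the gap.

Unless the sentence names something else, read every energy as electronic energy at ωB97M-V/def2-TZVP on geometries from B3LYP-D3(BJ)/def2-SVP in the gas phase and every barrier as measured from the separated molecules. Now the direction of the effect. The blind forecast that the 4-bromophenyl member would have the lower barrier holds: the barrier in electronic energy above the separated molecules at ωB97M-V/def2-TZVP//B3LYP-D3(BJ)/def2-SVP in the gas phase for the pentafluorophenyl member, 23.5 kcal/mol, is higher than that for the 4-bromophenyl member, 20.5 kcal/mol. The blind forecast of 1.5 kcal/mol for the gap by which the 4-bromophenyl member would lie below the other, both barriers taken in electronic energy above the separated molecules at ωB97M-V/def2-TZVP//B3LYP-D3(BJ)/def2-SVP in the gas phase, came out 1.5 kcal/mol too small, which counts as a hit. In the calculation, the barrier in electronic energy above the separated molecules at ωB97M-V/def2-TZVP//B3LYP-D3(BJ)/def2-SVP in the gas phase of the pentafluorophenyl member lies 3.0 kcal/mol above that of the 4-bromophenyl member.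

I turn to the transition states. The aryl ring stands on the methylene next to C7. I ask about C1-C7 now. C1-C7 at the transition state of the 4-bromophenyl member, 2.11 Å, is shorter than that bond at the transition state of the pentafluorophenyl member, 2.17 Å. Then C5-O2, and how far each bond has come. Bond orders are Wiberg bond orders in the IAO basis, at B3LYP-D3(BJ)/def2-SVP. The two members are about the same in the C5-O2 distance, the mean share of their change in bond order that the two forming bonds have made and the synchronicity, all at the transition state. Each member on its own: at the transition state of the 4-bromophenyl member, C1-C7 and C5-O2 are about equally far along, and C5-O2 and C1-C7 are about equally far along at the transition state of the pentafluorophenyl member.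

Where does the step end? The reaction energy in electronic energy between the separate, relaxed molecules of the two sides at ωB97M-V/def2-TZVP//B3LYP-D3(BJ)/def2-SVP in the gas phase for the 4-bromophenyl member, -32.9 kcal/mol, and that for the pentafluorophenyl member, -32.7 kcal/mol, are about the same.

I also look at the barriers from the geometry step. The barrier in electronic energy above the separated molecules at B3LYP-D3(BJ)/def2-SVP in the gas phase for the pentafluorophenyl member, 17.8 kcal/mol, is higher than that for the 4-bromophenyl member, 14.8 kcal/mol.

Does the C1-C7 distance go along with the barrier in this pair?

In this pair the lower barrier in electronic energy above the separated molecules at ωB97M-V/def2-TZVP//B3LYP-D3(BJ)/def2-SVP in the gas phase goes with the shorter C1-C7 distance at the transition state.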